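`O=[C:7]1[C@H:1]2[CH:11]=[C:4](C(F)(F)F)[C@@H:5]([O:10]1)[CH:9]=[C:6]2C(F)F>>O=[C:7]=[O:10].FC(F)[c:6]1[cH:1][cH:11][c:4](C(F)(F)F)[cH:5][cH:9]1`

`O=[N+]([O-])c1ccc([C:6]2=[CH:9][C@@H:5]3[C:4](C(F)(F)F)=[CH:11][C@H:1]2[C:7](=O)[O:10]3)cc1>>O=[C:7]=[O:10].O=[N+]([O-])c1ccc(-[c:6]2[cH:1][cH:11][c:4](C(F)(F)F)[cH:5][cH:9]2)cc1`

Read from left to right, both reactions drawn here are of one class: each is a retro-Diels-Alder loss of carbon dioxide from the bicyclic adduct of a 2-pyrone and an alkyne.

The single change between the two structures lies on C6, which carries a difluoromethyl group in the difluoromethyl member and a 4-nitrophenyl group in the 4-nitrophenyl member. Each reactant is a bicycle: a six-membered carbon ring with two double bonds, spanned across opposite ring positions by a two-atom bridge. In both members, C1 and C5 are the bridgeheads. C1 is bonded to C6, C11 and the carbonyl carbon C7, and C5 is bonded to C4, C9 and the oxygen O10. C7 and O10 are bonded to each other and make up the bridge, and C7 also bears the carbonyl oxygen. The ring double bonds are C6-C9 and C11-C4, and C4 carries a trifluoromethyl group in both members.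

Two bonds break as drawn, C1-C7 and C5-O10, and no bond forms between atoms that were unbonded. The bridge departs as carbon dioxide, in which O10-C7 rises to a double bond. The carbon ring remains as a benzene ring. No bond to C6 breaks or forms as drawn. The varied group therefore stands on an atom directly bonded to C1, one end of the breaking C1-C7 bond. C6 is separated from C5, an end of the other breaking bond, by C9. The trifluoromethyl group stands on C4, which is directly bonded to C5. Besides carbon dioxide, the difluoromethyl member gives a benzene ring with the difluoromethyl group on C6 and the trifluoromethyl group on the opposite ring position, C4. The 4-nitrophenyl member gives two linked benzene rings, with the 4-nitrophenyl group on C6 and the trifluoromethyl group on C4.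

The geometries come from B3LYP-D3(BJ)/def2-SVP for both kinds of energy, the harmonic frequencies from the same level; a gap is called only where it is larger than 1.0 kcal/mol; a barrier means, for both members, the height above the reactant at its lowest located minimum; the level and the medium stay the same throughout: B3LYP-D3(BJ)/def2-SVP, in the gas phase; a free energy here means 298.15 K and an ideal gas at 1 atm for every molecule. In electronic energy, the difluoromethyl member has a barrier of 15.6 kcal/mol and the 4-nitrophenyl member one of 14.4 kcal/mol: the two lie 1.2 kcal/mol apart, and the 4-nitrophenyl member has the lower barrier. The difluoromethyl member's barrier stands at 13.5 kcal/mol and the 4-nitrophenyl member's at 12.5 kcal/mol in free energy; at 1.0 kcal/mol apart the two are too close to call. The difluoromethyl member's barrier moves by -2.1 kcal/mol from electronic energy to free energy, the 4-nitrophenyl member's by -1.9 kcal/mol; the gap between the two, counted as the 4-nitrophenyl member's barrier less the difluoromethyl member's, changes from -1.2 kcal/mol to -1.0 kcal/mol, by 0.2 kcal/mol. Over 329 counted pairs, made of 247 reactions of this class, a barrier's move has a median size of 1.9 kcal/mol, a gap's move one of 0.2 kcal/mol, and eight of ten gaps move by no more than 0.4 kcal/mol; of the 129 pairs whose gap is called in electronic energy, the order in free energy is the same in 103, the reverse in none and too close to call in 26; the class's count takes in this pair too. Should a further pair of this class come up, the gap in electronic energy stands for the gap in free energy, give or take 0.4 kcal/mol in eight cases of ten; the barriers themselves move at least twice as far: 1.9 kcal/mol in the median against 0.2 kcal/mol; what is counted is what the change of the kind of energy does to a pair's gap, not the error of the harmonic treatment. For this pair the gap's move is 0.2 kcal/mol: within the 0.4 kcal/mol that covers eight cases of ten; the order of the two is called in electronic energy and too close to call in free energy.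

How often such an estimate holds was counted on some computed cases of the class; for further cases it may hold less often.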